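The groups at the reacting atoms can be read from the drawing: `CC(=O)[C:2]#[N+:6][O-:8].CS[C:5]#[C:3]C>>CS[c:5]1[c:2](C(C)=O)[n:6][o:8][c:3]1C`.

As drawn, from left to right, this step is a 1,3-dipolar cycloaddition of a nitrile oxide to an alkyne.

In the nitrile oxide `CC(=O)[C:2]#[N+:6][O-:8]`, C2 bears an acetyl group through its carbonyl carbon and is joined by a triple bond to N6; N6 carries a formal positive charge and is bonded to O8, which carries a formal negative charge. In the alkyne `CS[C:5]#[C:3]C`, a triple bond joins C5 and C3: C5 bears a methylthio group, attached through sulfur, and C3 bears a methyl group. Neither alkyne carbon bears a hydrogen. Two bonds form: C2-C5 joins the carbon of the nitrile oxide to the sulfur-bearing alkyne carbon, and O8-C3 joins the oxygen of the nitrile oxide to the methyl-bearing alkyne carbon. At the saddle point the reacting atoms form a ring of five atoms. The product `CS[c:5]1[c:2](C(C)=O)[n:6][o:8][c:3]1C` is an isoxazole and carries no formal charges. C2-N6 and C5-C3, triple bonds in the reactants, are ring bonds there.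

A solvent model enters by single points alone, on the geometries optimised in the gas phase; barriers are told in electronic energy, at B3LYP-D3(BJ)/def2-SVP; as its zero a barrier has the separated molecules. This step's barrier is 9.7 kcal/mol in the gas phase and 10.6 kcal/mol in a conductor-like polarizable continuum model of toluene, a shift of +0.9 kcal/mol with the change of medium. Among the steps counted for the class, 285 in all, this change of medium moves the barrier by +1.1 kcal/mol in the median; +0.6 kcal/mol to +1.6 kcal/mol covers eight of ten steps; this step is one of the counted; it lies within that span. With a further step of the class in view, add 1.1 kcal/mol to the value in the gas phase, and the result estimates that step's barrier in the conductor-like model of toluene; that estimate has a margin of 0.5 kcal/mol, the farthest that the span runs from its median; the margin is as wide as the shift scatters in the class and says nothing of a model's accuracy. With this step's own numbers the rule reads 9.7 kcal/mol plus 1.1 kcal/mol, or 10.8 kcal/mol; the calculation in the conductor-like model of toluene gives 10.6 kcal/mol, a distance of 0.2 kcal/mol, inside the margin; had nothing been added, 0.9 kcal/mol would lie between the two.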